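`CO[c:9]1o[cH:5][cH:6][cH:2]1.O=[N+]([O-])[CH:1]=[CH2:3]`

Two new bonds have to be made here: C9-C1 forms and C5-C3 forms. They join the furan `CO[c:9]1[cH:2][cH:6][cH:5]o1` to the nitroalkene `[CH2:3]=[CH:1][N+](=O)[O-]`. Inside the furan, C9-C2 drops to a single bond and C6-C5 drops to a single bond, while C2-C6 rises to a double bond. In the alkene, C1-C3 drops to a single bond. C9 carries the methoxy group and C1 carries the nitro group, so these two substituents end up on neighbouring carbons of the bicyclic product `CO[C@@]12C=C[C@@H](C[C@@H]1[N+](=O)[O-])O2`. The reacting atoms form a ring of six at the saddle point, and the approach is exo.

How high is the climb to that saddle point? And what exactly is meant by the height, given that one saddle point can be quoted in several ways? A convention comes first: barriers are counted from the separated molecules; unless something else is named they are given in electronic energy, in the gas phase, at ωB97M-V/def2-TZVP//B3LYP-D3(BJ)/def2-SVP. For this cycloaddition the calculation finds a barrier in electronic energy above the separated molecules at ωB97M-V/def2-TZVP//B3LYP-D3(BJ)/def2-SVP in the gas phase that comes to 11.3 kcal/mol.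

What happens to this value as the kind of energy changes? With the vibrations at rest included, the result is a barrier in electronic energy with zero-point energy above the separated molecules at ωB97M-V/def2-TZVP//B3LYP-D3(BJ)/def2-SVP in the gas phase that comes to 12.8 kcal/mol. The next kind yields a barrier in enthalpy above the separated molecules at ωB97M-V/def2-TZVP//B3LYP-D3(BJ)/def2-SVP in the gas phase that comes to 12.1 kcal/mol.

The free energy of activation is the difference in free energy between the transition state and the chosen starting point, the quantity that enters the rate constant. Computed in the simplest way, it appears as a barrier in free energy (harmonic, 1 atm) above the separated molecules at ωB97M-V/def2-TZVP//B3LYP-D3(BJ)/def2-SVP in the gas phase that comes to 26.2 kcal/mol. On the geometry level itself, going from electronic energy to free energy (harmonic, 1 atm) at B3LYP-D3(BJ)/def2-SVP in the gas phase raises the barrier, counted from the separated molecules, by 14.9 kcal/mol. How are the softest vibrations handled? With the alternative treatment one obtains a barrier in free energy (low modes after Grimme, 1 atm) above the separated molecules at ωB97M-V/def2-TZVP//B3LYP-D3(BJ)/def2-SVP in the gas phase that comes to 26.4 kcal/mol. Which standard state is meant? Changing it leads to a barrier in free energy (low modes after Grimme, 1 M) above the separated molecules at ωB97M-V/def2-TZVP//B3LYP-D3(BJ)/def2-SVP in the gas phase that comes to 24.5 kcal/mol.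

From where is the count started? Do the two molecules meet and hold on to each other on the way to the saddle point, and does the count then begin there? For that second starting point the optimised structures yield a barrier in electronic energy above the complex of the two partners at ωB97M-V/def2-TZVP//B3LYP-D3(BJ)/def2-SVP in the gas phase that comes to 15.7 kcal/mol. In free energy the same zero brings a barrier in free energy (low modes after Grimme, 1 M) above the complex of the two partners at ωB97M-V/def2-TZVP//B3LYP-D3(BJ)/def2-SVP in the gas phase that comes to 17.9 kcal/mol. How far apart do the two zeros lie on the level used for the geometries? There, counted from the complex of the two partners the barrier in electronic energy at B3LYP-D3(BJ)/def2-SVP in the gas phase is 8.0 kcal/mol higher than counted from the separated molecules. One caution: in a basis of this size each partner borrows the other's basis functions once the two are close, which lowers the complex and the transition state by a few kcal/mol against the separated molecules (basis-set superposition).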